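The groups on the reacting atoms can be read straight off the drawing: `C/[N:1]=[CH:2]/[N-:3][N+:5]#[C:9]c1cccc(C#N)c1>>C[n:1]1[cH:2][n:3][n:5][c:9]1-c1cccc(C#N)c1`. The step drawn here, read from left to right, is a ring closure of an N-imidoyl nitrile imine to a 4H-1,2,4-triazole.

The starting molecule is an open chain. A methyl group sits on N1, a lone hydrogen on C2, and C9 carries a phenyl ring with a cyano group meta to it. N1 is doubly bonded to C2, and C2 is singly bonded to N3. N3 bears a formal negative charge, N5 a formal positive charge, and N5 is triply bonded to C9. The product is a neutral five-membered ring of three nitrogens and two carbons. One new bond is drawn: C9-N1 forms, joining the two ends of the chain. Written with localised bonds, the product has N3-C2 risen to a double bond and C2-N1 dropped to a single bond, while C9-N5, triple in the open chain, is a double bond there.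

Each barrier stands above the reactant at its lowest located minimum; barriers are told in electronic energy, at B3LYP-D3(BJ)/def2-SVP; every structure stays as optimised in the gas phase; a solvent model changes the energy alone. This step's barrier stands at 5.7 kcal/mol in the gas phase and at 6.0 kcal/mol in a conductor-like polarizable continuum model of acetonitrile, a shift of +0.3 kcal/mol with the change of medium. With 65 steps of this class counted, the barrier shifts by a median of +0.9 kcal/mol, in eight of ten steps by +0.1 kcal/mol to +1.4 kcal/mol; this step, itself counted, lies within that span. Turning to a further step of this class, the barrier in the conductor-like model of acetonitrile is estimated as the one in the gas phase plus 0.9 kcal/mol; the margin that goes with the estimate is 0.8 kcal/mol, the farthest that the span runs from its median; the margin speaks of the shift alone and leaves open whether the continuum model is right; the margin of this class is larger than half of its median shift (0.8 kcal/mol against 0.9 kcal/mol): in eight of ten counted steps the barrier shifts the same way, by +0.1 kcal/mol at one end and +1.4 kcal/mol at the other, so the class gives the direction and not the size. For the step at hand, 5.7 kcal/mol plus 0.9 kcal/mol gives 6.6 kcal/mol; the barrier computed in the conductor-like model of acetonitrile is 6.0 kcal/mol, so that 0.6 kcal/mol lies between the two, inside the margin; the barrier in the gas phase, left as it is, lies 0.3 kcal/mol from the value computed in the conductor-like model of acetonitrile: nearer than the rule's estimate.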